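On seeing the structures, the forecaster thought of a ring that would close: `Clc1ccccc1[C:2]#[N+:3][O-:5].C[C:7]#[C:8]C(F)(F)F>>C[c:7]1[c:2](-c2ccccc2Cl)[n:3][o:5][c:8]1C(F)(F)F`. The step drawn here, read from left to right, is a 1,3-dipolar cycloaddition of a nitrile oxide to an alkyne. Partner A is `[O-:5][N+:3]#[C:2]c1ccccc1Cl`, which bears C2, N3 and O5, and partner B is `C[C:7]#[C:8]C(F)(F)F`, which bears C7 and C8.

I read the drawing before anything else. C2 carries the ortho-chlorophenyl ring. N3 sits between C2 and O5. C7 carries the methyl group. C8 carries the trifluoromethyl group. Two bonds form, C2-C7 and O5-C8. The product is a five-membered ring made of C2, N3, O5, C8 and C7. I commit to that reading. Now I go through what the forecaster made of it.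

The forecaster reasoned that the step would trade two pi bonds for two sigma bonds. It reasoned that the new heterocycle would add to the gain. It concluded that the transition state would sit early, with both new bonds still long. That settles its view of the look of the saddle point. The barrier comes next. The forecaster assumed that the trifluoromethyl group would pull electron density out of the alkyne. It reasoned that C7 would be the more electrophilic end of that alkyne. It reasoned that C2 would be the more electrophilic end of the nitrile oxide, and that O5 would be the more nucleophilic end. It judged that pairing C2 with C7 would be the less natural match. It expected a barrier somewhat above that of the best-matched orientation. The lengths come last. The forecaster reasoned that orbital overlap would be largest between C2 and C7. It expected the carbon-carbon distance to be the shorter of the two at the transition state.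

That is the whole forecast. I put it down and turn to the calculation.

I start with the saddle point itself, which carries a single imaginary frequency of 419i cm-1. The path has a single stage. I look at what moves in that mode. C2-C7 makes up 68% of the stretching of the two forming bonds in the imaginary mode, and O5-C8 makes up 32% of the stretching of the two forming bonds in the imaginary mode.

Now the height of the climb. I fix the terms: here the level is ωB97M-V/def2-TZVP//B3LYP-D3(BJ)/def2-SVP in the gas phase, energies are told in electronic energy and a barrier is measured from the complex of the two partners, save where something else is named. One figure stands apart, a barrier of 11.0 kcal/mol at B3LYP-D3(BJ)/def2-SVP in the gas phase, in electronic energy, above the separated molecules. The figure I want is a barrier of 19.5 kcal/mol at ωB97M-V/def2-TZVP//B3LYP-D3(BJ)/def2-SVP in the gas phase, in electronic energy, above the complex of the two partners. The blind forecast of 15.0 kcal/mol for the barrier in electronic energy above the complex of the two partners at ωB97M-V/def2-TZVP//B3LYP-D3(BJ)/def2-SVP in the gas phase proved 4.5 kcal/mol too low. The whole step comes to a -76.8 kcal/mol reaction energy at ωB97M-V/def2-TZVP//B3LYP-D3(BJ)/def2-SVP in the gas phase, in electronic energy, between the minima at the two ends of the path.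

What does the distortion of each partner cost? The electronic distortion energy of partner B at B3LYP-D3(BJ)/def2-SVP in the gas phase, 8.9 kcal/mol, is smaller than that of partner A, 17.6 kcal/mol. On the other side of the ledger stands an electronic interaction energy of -15.6 kcal/mol between the two distorted partners at the transition state at B3LYP-D3(BJ)/def2-SVP in the gas phase.

Next I take the frontier orbitals, one partner at a time. Partner A offers the HOMO of partner A at -6.6 eV at B3LYP-D3(BJ)/def2-SVP and the LUMO of partner A at -1.8 eV at B3LYP-D3(BJ)/def2-SVP. Partner B offers the HOMO of partner B at -8.2 eV at B3LYP-D3(BJ)/def2-SVP and the LUMO of partner B at 0.1 eV at B3LYP-D3(BJ)/def2-SVP. I set them against each other. The gap from the HOMO of partner B to the LUMO of partner A at B3LYP-D3(BJ)/def2-SVP, 6.4 eV, is smaller than the gap from the HOMO of partner A to the LUMO of partner B at B3LYP-D3(BJ)/def2-SVP, 6.7 eV.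

Before I touch a charge or a bond order, I fix the scheme: charges are IAO charges and bond orders are Wiberg bond orders in the IAO basis, at B3LYP-D3(BJ)/def2-SVP. How much charge has crossed between the partners? Partner A has given up 0.04 e of charge at the transition state, and partner B has taken up 0.04 e of charge at the transition state.

Now the distances, one bond at a time. The carbon-carbon contact comes up here, and the optimised structure has a C2-C7 distance of 2.26 Å at the transition state. The forecast of 2.20 Å for C2-C7 proved 0.06 Å too short, which counts as a hit. I move to the oxygen end of the ring, where the saddle point shows an O5-C8 distance of 2.23 Å. The forecast of 2.45 Å for O5-C8 proved 0.22 Å too long. For scale, the product carries a C2-C7 distance of 1.44 Å at the product end of the path, beside an O5-C8 distance of 1.35 Å.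

How far have the bonds come? The saddle point has C2-C7 with a bond order of 0.25 at the transition state and O5-C8 with a bond order of 0.21. Bonds already present in the partners show N3-O5 with a bond order of 1.43, C2-N3 with a bond order of 2.09 and C7-C8 with a bond order of 2.51. I put the forming pair on a scale. C2-C7 stands at 21% of its change in bond order, and O5-C8 stands at 19% of its change in bond order. At the transition state, C2-C7 and O5-C8 are about equally far along. The two forming bonds have made 20% of their change in bond order on average at the transition state. The blind forecast that the transition state would be early holds: this is an early transition state.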